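Bonds to make and break, read off `[H]/[N:6]=[C:4](\N)C[CH:7]([NH2:9])[CH3:5]>>[H]/[N:9]=[CH:7]/C[C:4](N)([NH2:6])[CH3:5]`: C4-C5 and N6-H9 form, C5-C7 and N9-H9 break. In this step, as in every member of its class, a carbon-carbon bond forms, a hydrogen-nitrogen bond forms, a carbon-carbon bond breaks, a hydrogen-nitrogen bond breaks, a carbon-nitrogen single bond becomes a double bond and a carbon-nitrogen double bond becomes a single bond; the members are steps that start from one molecule, all from two public data sets and recomputed here. Of a structure only the changing bonds, and which of them have an atom in common, decide on membership; 10 non-hydrogen atoms is the largest member's size.

The reactant is a neutral, open-chain amidine. C4 is the amidine carbon: it carries a doubly bonded N6, which bears one hydrogen, and an amino group, and a methylene carbon links it to C7. C7 bears three further groups: the methyl carbon C5, the amino nitrogen N9 and one hydrogen. N9 holds two hydrogens, and H9 is one of them. Two carbons, C7 and C4, are the two possible homes of C5, and two nitrogens, N9 and N6, are the two possible homes of H9. In the same step C7-N9 rises to a double bond and C4-N6 drops to a single bond. The product is a neutral, open-chain imine. C7 now bears one hydrogen and a doubly bonded N9 with one hydrogen on it. C4 now has four non-hydrogen neighbours: the methylene carbon, the methyl carbon C5, the original amino group, and N6 as a new amino group that holds the former H9.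

In this class one molecule passes through the saddle point; its barriers here are measured from the minimum at the reactant end of the path, at B3LYP-D3(BJ)/def2-SVP, gas phase, on that level's own geometries and harmonic frequencies. No vibration is ever at rest; what all of them keep at absolute zero is the zero-point energy, and its change enters the barrier. This step's barrier goes from 69.1 kcal/mol in electronic energy to 65.6 kcal/mol with zero-point energy: by -3.5 kcal/mol. Four in five of 39 counted steps of the class show a correction from -4.8 kcal/mol to -2.6 kcal/mol, median -3.5 kcal/mol; this step's correction lies inside that range. With only the electronic barrier of a further step in hand: take off 3.5 kcal/mol, keep 1.3 kcal/mol as margin; at least four of five counted steps lay inside. For this step the median correction gives 65.6 kcal/mol, the computed barrier 65.6 kcal/mol: a gap of 0.0 kcal/mol, inside the margin.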